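How high is the barrier of the step `[CH:3]#[N+:7][NH-:2].COC(OC)[C:4]1=[CH:8]CCC1>>COC(OC)[C@:4]12CCC[C@H:8]1[NH:2][N:7]=[CH:3]2`, and how does that figure vary with the level of theory?

The carbon end C3 of the dipole carries one hydrogen. The nitrogen end N2 carries one hydrogen and the negative formal charge, and the middle atom N7 carries the positive one. On the alkene, C4 bears the dimethoxymethyl group and C8 beside it bears one hydrogen, and the double bond C4-C8 lies in a five-membered carbon ring. Two bonds form, C3-C4 and N2-C8, while C4-C8 drops to a single bond and C3-N7 drops from a triple to a double bond. The product holds a second five-membered ring, fused to the first. The step drawn here, read from left to right, is a 1,3-dipolar cycloaddition of a nitrile imine to an alkene.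

From these structures the forecaster reasoned that a dipole with hydrogens on both ends should be highly reactive. It expected a small gap between the frontier orbitals of dipole and alkene. It reasoned that the dimethoxymethyl group would hardly change the electronic match, and it expected a cost at C4 where the dipole carbon arrives. The forecaster judged that the trisubstituted ring alkene and the quaternary centre built at C4 would add to the barrier. The forecaster argued that turning one pi bond of the alkene and one of the dipole into two sigma bonds would make the step very downhill.

For the numbers that now enter, unless the sentence names something else, read every energy as electronic energy at ωB97M-V/def2-TZVP on geometries from B3LYP-D3(BJ)/def2-SVP in the gas phase and every barrier as measured from the separated molecules. At the saddle point the calculation arrives at a barrier that comes to 8.3 kcal/mol in electronic energy above the separated molecules at ωB97M-V/def2-TZVP//B3LYP-D3(BJ)/def2-SVP in the gas phase. On the height of the climb, the blind forecast of 13.0 kcal/mol for the barrier in electronic energy above the separated molecules at ωB97M-V/def2-TZVP//B3LYP-D3(BJ)/def2-SVP in the gas phase came out 4.7 kcal/mol too high.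

The same saddle point can be quoted at several levels. With the saddle point and the minima on both sides kept as optimised at B3LYP-D3(BJ)/def2-SVP, the barrier in electronic energy above the separated molecules in the gas phase comes to 4.4 kcal/mol at B3LYP-D3(BJ)/def2-SVP, 7.5 kcal/mol at B3LYP-D3(BJ)/def2-TZVP, 10.0 kcal/mol at M06-2X/def2-TZVP, 6.9 kcal/mol at PBE0-D3(BJ)/def2-TZVP and 8.3 kcal/mol at ωB97M-V/def2-TZVP. Each figure can be set against the level that produced the geometries. From B3LYP-D3(BJ)/def2-SVP to B3LYP-D3(BJ)/def2-TZVP//B3LYP-D3(BJ)/def2-SVP the barrier, counted from the separated molecules, rises by 3.1 kcal/mol; both barriers are in electronic energy in the gas phase. Likewise, from B3LYP-D3(BJ)/def2-SVP to M06-2X/def2-TZVP//B3LYP-D3(BJ)/def2-SVP the barrier, counted from the separated molecules, rises by 5.6 kcal/mol; both barriers are in electronic energy in the gas phase. Lastly, from B3LYP-D3(BJ)/def2-SVP to PBE0-D3(BJ)/def2-TZVP//B3LYP-D3(BJ)/def2-SVP the barrier, counted from the separated molecules, rises by 2.5 kcal/mol; both barriers are in electronic energy in the gas phase.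

The last question is where the step leads. The path shows a -54.0 kcal/mol reaction energy in electronic energy between the minima at the two ends of the path at B3LYP-D3(BJ)/def2-SVP in the gas phase. The calculation also gives a -61.2 kcal/mol reaction energy in electronic energy between the minima at the two ends of the path at ωB97M-V/def2-TZVP//B3LYP-D3(BJ)/def2-SVP in the gas phase. The step has a -68.1 kcal/mol reaction energy in electronic energy between the separate, relaxed molecules of the two sides at ωB97M-V/def2-TZVP//B3LYP-D3(BJ)/def2-SVP in the gas phase. The blind forecast of -52.0 kcal/mol for the reaction energy in electronic energy between the separate, relaxed molecules of the two sides at ωB97M-V/def2-TZVP//B3LYP-D3(BJ)/def2-SVP in the gas phase came out 16.1 kcal/mol too high.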